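The forecaster could see the two structures, the bonds that change, the level and the medium, and it could see no number from the calculation. The step as drawn is `[CH2:4]=[N+:5]=[N-:3].CCS[CH:1]=[CH2:7]>>CCS[C@@H:1]1[N:3]=[N:5][CH2:4][CH2:7]1`. The step drawn here, read from left to right, is a 1,3-dipolar cycloaddition of a diazo compound to an alkene. Partner A is `[CH2:4]=[N+:5]=[N-:3]`, which bears N3, C4 and N5, and partner B is `[CH2:7]=[CH:1]SCC`, which bears C1 and C7.

Reading the drawing, C1 carries the ethylthio group through sulfur, and C7 is the bare methylene end of the alkene. C4 is the carbon of partner A, N5 its central nitrogen and N3 its terminal nitrogen. C4-C7 and N3-C1 form, and the product is a five-membered ring of C1, N3, N5, C4 and C7. C4-N5 and C7-C1 each drop to a single bond.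

The forecaster reasoned that the sulfur on C1 would push density toward C7. It reasoned that the pairing of C4 with C7 would be the strongest interaction. That should leave C4-C7 well advanced at the transition state, while N3-C1 should lag. The forecaster expected the sulfur to stabilize positive character building at C1, so that N3-C1 could stay long. The forecaster reasoned that bringing two molecules together would add a free-energy penalty to the electronic climb. It expected the sulfur group to lower the barrier slightly. The forecaster concluded that the long forming bonds should put the transition state on the early side of the path.

In the calculation the saddle point shows a single imaginary frequency of 468i cm-1, and along the path the bonds change in one stage. The optimised structure has C4-C7 at 2.17 Å at the transition state. The forecast of 2.20 Å for C4-C7 was 0.03 Å too long, which counts as a hit. Across the other new bond the calculation places N3-C1 at 2.42 Å, and the forecast of 2.50 Å for N3-C1 was 0.08 Å too long, which counts as a hit. For scale, the finished ring carries C4-C7 at 1.53 Å at the product end of the path and N3-C1 at 1.49 Å.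

By bond order is meant the Wiberg bond order in the IAO basis, by charge the IAO charge, at B3LYP-D3(BJ)/def2-SVP. With that yardstick, how far have the bonds come? The saddle point carries a bond order of 0.38 for C4-C7 at the transition state and a bond order of 0.26 for N3-C1. Among the bonds of the two partners, the same structure has a bond order of 1.30 for C4-N5, a bond order of 1.57 for C7-C1 and a bond order of 2.28 for N5-N3. C4-C7 stands at 38% of its change in bond order, and N3-C1 stands at 27% of its change in bond order. The structure also carries a synchronicity of 0.82 at the transition state. The two forming bonds have made 33% of their change in bond order on average at the transition state. The blind forecast that the transition state would be early holds: the transition state is early.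

Now the orbitals of the two molecules. Partner A shows the HOMO of partner A at -6.1 eV at B3LYP-D3(BJ)/def2-SVP and the LUMO of partner A at -1.4 eV at B3LYP-D3(BJ)/def2-SVP. Partner B shows the HOMO of partner B at -5.8 eV at B3LYP-D3(BJ)/def2-SVP and the LUMO of partner B at 0.0 eV at B3LYP-D3(BJ)/def2-SVP. Between the two, the gap from the HOMO of partner B to the LUMO of partner A at B3LYP-D3(BJ)/def2-SVP, 4.5 eV, is smaller than the gap from the HOMO of partner A to the LUMO of partner B at B3LYP-D3(BJ)/def2-SVP, 6.2 eV.

Next comes the height of the climb. Here the level is ωB97M-V/def2-TZVP//B3LYP-D3(BJ)/def2-SVP in the gas phase, energies are told in free energy (low modes after Grimme, 1 atm) and a barrier is measured from the separated molecules, save where something else is named. The electronic distortion energy of partner A at B3LYP-D3(BJ)/def2-SVP in the gas phase, 18.1 kcal/mol, is larger than that of partner B, 7.0 kcal/mol. The 18.1 kcal/mol of electronic energy to distort partner A, the 7.0 kcal/mol of electronic energy to distort partner B and the electronic interaction energy of -13.0 kcal/mol between them add up to the barrier of 12.1 kcal/mol in electronic energy above the separated molecules at B3LYP-D3(BJ)/def2-SVP in the gas phase. Across the whole step the calculation gives a -20.4 kcal/mol reaction energy at ωB97M-V/def2-TZVP//B3LYP-D3(BJ)/def2-SVP in the gas phase, in free energy (low modes after Grimme, 1 atm), between the separate, relaxed molecules of the two sides. One set of structures, the saddle point and the minima on both sides as optimised at B3LYP-D3(BJ)/def2-SVP, gives a barrier in free energy (low modes after Grimme, 1 atm) above the separated molecules in the gas phase of 25.6 kcal/mol at B3LYP-D3(BJ)/def2-SVP, 23.3 kcal/mol at B3LYP-D3(BJ)/6-31G(d), 28.4 kcal/mol at M06-2X/6-311+G(d,p), 29.2 kcal/mol at ωB97X-D/6-311+G(d,p) and 29.6 kcal/mol at ωB97M-V/def2-TZVP; the blind forecast of 27.0 kcal/mol for the barrier in free energy (low modes after Grimme, 1 atm) above the separated molecules at ωB97M-V/def2-TZVP//B3LYP-D3(BJ)/def2-SVP in the gas phase was 2.6 kcal/mol too low.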